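`CC(C)=[C:1]1[O:4][C:5](=O)[C@@H:7]1c1ncco1`

The bonds that have to change are C7-C5, O4-C1, C7-C1 and C5-O4, on the atoms labelled in `CC(C)=[C:1]1[O:4][C:5](=O)[C@@H:7]1c1ncco1>>CC(C)=[C:1]=[CH:7]c1ncco1.O=[C:5]=[O:4]`. The starting material is `CC(C)=[C:1]1[O:4][C:5](=O)[C@@H:7]1c1ncco1`. Its small ring has four members, three carbons and one oxygen. Going round that ring, C1 is joined to O4, O4 to C5, C5 to C7, and C7 back to C1. The products are the hydrocarbon-like chain `CC(C)=[C:1]=[CH:7]c1ncco1`, which still carries the oxazole ring, and `O=[C:5]=[O:4]`. As drawn, from left to right, this step is a loss of carbon dioxide from a 4-alkylidene beta-lactone to an allene.

Now the step itself, one bond at a time. C7-C5 breaks; this is the ring bond between the carbon carrying the oxazole and the carbonyl carbon. O4-C1 breaks as well; this is the ring bond between the ring oxygen and the alkylidene carbon. C7-C1 rises to a double bond. C5-O4 rises to a double bond. C5 already has its carbonyl oxygen, so C5 leaves with two oxygens as carbon dioxide. Every atom of the small ring takes part in this change, and the ring is gone in the products.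

Next, what each reacting atom carries as drawn. C1 has no hydrogen. Outside the ring it has a double bond to a carbon bearing two methyl groups, and that double bond is drawn in the product too, where C1 is the middle carbon of the allene, with a double bond on each side. C7 carries one hydrogen and the oxazole ring, and it is drawn with a defined configuration in the reactant. The oxazole is joined to C7 through the ring carbon that stands between its nitrogen and its oxygen, and it is drawn unchanged on the product side. C5 has no hydrogen and carries the carbonyl oxygen. O4 carries nothing beyond its two ring bonds. One molecule goes in and two come out.

A bond's progress is the share made of its change in Wiberg bond order from end to end of the path; the energies, electronic, in the gas phase, at B3LYP-D3(BJ)/def2-SVP, count from the minimum at the reactant end of the path. 42.3 kcal/mol is the barrier, -11.0 kcal/mol the reaction energy. The saddle point has C7-C5 at 1.89 Å (bond order 0.45) and O4-C1 at 2.06 Å (bond order 0.25). 62%: so far, on the mean, the two breaking bonds have come at the saddle point; over 39 steps of the class, computed alike, the median is 61%, and the middle eight tenths run from 60% to 63%: this step lies at the upper edge of that span, within a point of its end. Cut in two at their median reaction energy, -3.5 kcal/mol, these steps stand so: the more downhill half has its saddle points at a median of 62%, the other half at 61%: within a point of each other: in this class the two halves do not part; this step is of the more downhill half. Its class beside two others computed alike, in the order of their median reaction energies; each gives that median and the median of how far the bonds have come at the saddle points: a 1,3-dipolar cycloaddition of a nitrile sulfide to a nitrile, 58 steps: -51.9 kcal/mol, 20%; a [2+2] cycloaddition of a ketene with a carbonyl compound to a beta-lactone, 376 steps: -30.4 kcal/mol, 34%; this step's class, 39 steps: -3.5 kcal/mol, 61%. Over the steps of this step's class the bond in C7-C5's place is the further along at the saddle point in 0 of every 100, the one in O4-C1's place in 97; in 3 the two are level or no call can be made; in this step O4-C1 is the further along. A next step of this step's class has 2 points to allow for around the class's median: eight of ten or more of its steps keep within that.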